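`C[C:7]1(C)[C:3](=O)[O:5][C@@H:9]1c1ccncc1>>C[C:7](C)=[CH:9]c1ccncc1.O=[C:3]=[O:5]`

`C[C:7]1(C)[C:3](=O)[O:5][C@H:9]1C1CCC1>>C[C:7](C)=[CH:9]C1CCC1.O=[C:3]=[O:5]`

Each of the two reactions drawn here, read from left to right, is a loss of carbon dioxide from a beta-lactone ([2+2] cycloreversion to an alkene).

Both the 4-pyridyl member and the cyclobutyl member start from a beta-lactone, a four-membered ring with a gem-dimethyl carbon. The ring atoms are C3, O5, C9 and C7. C3 is the carbonyl carbon of the lactone; O5 is the ring oxygen, bonded to C3 and to C9; C7 carries the two methyl groups and is bonded to C3 and to C9; C9 carries one hydrogen. The bond changes are the same in both members. C7-C3 breaks and C9-O5 breaks. In the same step C7-C9 rises to a double bond and O5-C3 rises to a double bond. The ring is gone on the product side, and each reaction gives two molecules. C3 and O5, with the carbonyl oxygen, make up the carbon dioxide. The other product is an alkene with the two methyl groups on C7 and one hydrogen on C9. The one group that is changed stands on C9, an atom that loses a bond: a 4-pyridyl ring, attached through the carbon para to its nitrogen, in the 4-pyridyl member, and a cyclobutyl ring in the cyclobutyl member. That group stays on C9 in the alkene.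

Each structure is optimised at B3LYP-D3(BJ)/def2-SVP, and the harmonic frequencies are computed on it at the same level; two barriers that lie 1.0 kcal/mol or less apart count as too close to call; the level B3LYP-D3(BJ)/def2-SVP and the gas phase apply to every barrier here; the zero of both barriers is the reactant at its lowest located minimum; a free energy here means 298.15 K and an ideal gas at 1 atm for every molecule.

In electronic energy one finds a barrier of 39.3 kcal/mol for the 4-pyridyl member and of 35.5 kcal/mol for the cyclobutyl member: the cyclobutyl member has the lower barrier, by 3.8 kcal/mol.

The 4-pyridyl member comes to a barrier of 36.0 kcal/mol in free energy, the cyclobutyl member to one of 32.2 kcal/mol; the cyclobutyl member's is the lower by 3.8 kcal/mol.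

The 4-pyridyl member's barrier moves by -3.3 kcal/mol from electronic energy to free energy, the cyclobutyl member's by -3.3 kcal/mol; the gap, the cyclobutyl member's barrier less the 4-pyridyl member's, stays at -3.8 kcal/mol: unchanged to the tenth.

For the 196 pairs counted in this class, which 106 reactions make up, a single barrier moves by a median of 3.1 kcal/mol, the gap of a pair by a median of 0.3 kcal/mol, signs left aside; eight of ten gaps stay within 0.7 kcal/mol; of the 151 pairs whose gap is called in electronic energy, the order in free energy is the same in 142, the reverse in none and too close to call in 9; this pair is one of those counted.

Where a further pair of the class comes in, the gap in free energy is estimated as the gap in electronic energy, plus or minus 0.7 kcal/mol in eight cases of ten; a barrier by itself moves by 3.1 kcal/mol in the median, at least twice as far as a gap (0.3 kcal/mol); what is counted is what the change of the kind of energy does to a pair's gap, not the error of the harmonic treatment.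

Here the gap moves by 0.0 kcal/mol, which is within the allowance of 0.7 kcal/mol; the order of the two holds, with the cyclobutyl member the lower in electronic energy as in free energy.

How often such an estimate holds was counted on some computed cases of the class; for further cases it may hold less often.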